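`O=[N+]([O-])[C@H:2]([CH2:8][CH:7]=[CH2:6])[CH:5]=[CH2:9]>>O=[N+]([O-])/[CH:2]=[CH:5]\[CH2:9][CH2:6][CH:7]=[CH2:8]`

`CC(C)(C)O[C@@H:2]([CH2:8][CH:7]=[CH2:6])[CH:5]=[CH2:9]>>CC(C)(C)O/[CH:2]=[CH:5]\[CH2:9][CH2:6][CH:7]=[CH2:8]`

One class holds both reactions shown: taken from left to right as drawn, either one is a Cope rearrangement.

The nitro member and the tert-butoxy member share one framework of six labelled carbon atoms and one set of bond changes. On the left-hand side of each stands an open-chain molecule in which C2 is bonded to C5 and to C8. C5 carries the terminal methylene carbon C9 through a double bond, while C8 is bonded to C7, and C7 doubly to the terminal methylene carbon C6. On the right-hand side of each stands an unbranched chain in the atom sequence C2, C5, C9, C6, C7, C8. C6-C9 forms and is absent from the left-hand side; C8-C2 breaks and is absent from the right-hand side. C2-C5 and C7-C8 each rise to a double bond, and C5-C9 and C6-C7 each drop to a single bond. The one group changed stands on C2: a nitro group, attached through nitrogen, in the nitro member, and a tert-butoxy group, attached through oxygen, in the tert-butoxy member. On both sides of each reaction it sits directly on C2, an atom whose bonds change: on the left-hand side at the carbon of the breaking bond, on the right-hand side at the chain end, on the new double bond.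

Either member's reaction energy is a difference between the reactant and the product, each at its lowest located minimum: right-hand side less left-hand side; which member has the lower, that is the more negative, reaction energy is said only for differences above 1.0 kcal/mol; the level B3LYP-D3(BJ)/def2-SVP and electronic energy are common to the four reaction energies; the same structures, those optimised in the gas phase, are used in both media.

The nitro member has a reaction energy of 0.7 kcal/mol in the gas phase, the tert-butoxy member one of -5.0 kcal/mol: a difference of 5.7 kcal/mol, and the tert-butoxy member lies lower.

In a conductor-like polarizable continuum model of acetonitrile, 0.8 kcal/mol is computed as the reaction energy of the nitro member, -5.4 kcal/mol as that of the tert-butoxy member: the tert-butoxy member is lower in reaction energy by 6.2 kcal/mol.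

The difference, the tert-butoxy member's reaction energy less the nitro member's, is what a formal exchange would cost or give: the tert-butoxy member's reaction forwards together with the nitro member's backwards.

On going from the gas phase to the conductor-like model of acetonitrile the reaction energy of the nitro member shifts by +0.1 kcal/mol, the one of the tert-butoxy member by -0.4 kcal/mol; with its sign, the difference is -5.7 kcal/mol before and -6.2 kcal/mol after the change, 0.5 kcal/mol apart.

From 172 reactions of this class 218 pairs were formed and counted: one reaction energy shifts by 0.3 kcal/mol and a pair's difference by 0.3 kcal/mol (median sizes); in eight pairs out of ten the difference changes by 0.7 kcal/mol at most; for the 157 pairs that can be ranked in the gas phase, the ranking in the conductor-like model of acetonitrile is the same in 147, reversed in none and too close to call in 10; that count includes this pair.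

For a pair of the class that was not counted, the difference in the gas phase serves as the estimate in the conductor-like model of acetonitrile, to within 0.7 kcal/mol eight times out of ten; of the 157 ranked pairs the ranking survives in 147; here the difference is no steadier than a single reaction energy, whose median shift is 0.3 kcal/mol against 0.3 kcal/mol; what is measured is the change of medium, not the error of the continuum model.

Held against that rule, this pair's difference changes by 0.5 kcal/mol, within the rule's 0.7 kcal/mol; the tert-butoxy member stays the lower member, in the gas phase and in the conductor-like model of acetonitrile.

How often such an estimate holds was counted on some computed cases of the class; for further cases it may hold less often.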